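Start with the two molecules as drawn. The furan `Br[c:7]1o[cH:4][cH:2][cH:3]1` carries a bromine on C7, next to the ring oxygen, while C4, on the other side of that oxygen, carries only a hydrogen. The aldehyde `C1CC1[CH:8]=[O:1]` has a cyclopropyl ring on its carbonyl carbon C8. In the product `Br[C@@:7]12O[C@@H:4]([CH:2]=[CH:3]1)[C@H:8](C1CC1)[O:1]2` two new bonds appear: C4-C8 forms and C7-O1 forms. C2-C3 rises to a double bond, and C8-O1 drops to a single bond. The old furan oxygen ends up as a bridge between C4 and C7. At the transition state the reacting atoms form a ring of six, and the approach is the exo one.

How high is the climb? The forecaster reasoned that a plain aldehyde should be a reluctant partner for a diene. It thought that the furan would have to give up the special stability of its ring, so the barrier should be high. For the energy balance, the forecaster argued that two pi bonds would be traded for two sigma bonds. It reasoned that the carbonyl pi bond would be costly to give up and that the bridged product should be tense, so the usual energy release was expected to vanish largely. The forecaster judged that attraction between the cyclopropyl group and the bicycle would tip the balance slightly toward the product.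

A word on conventions comes before any energy: barriers are counted from the separated molecules; unless something else is named they are given in electronic energy, in the gas phase, at ωB97M-V/def2-TZVP//B3LYP-D3(BJ)/def2-SVP. For this saddle point the calculation gives a barrier of 27.7 kcal/mol in electronic energy above the separated molecules at ωB97M-V/def2-TZVP//B3LYP-D3(BJ)/def2-SVP in the gas phase. On the height of the climb, the blind forecast of 29.0 kcal/mol for the barrier in electronic energy above the separated molecules at ωB97M-V/def2-TZVP//B3LYP-D3(BJ)/def2-SVP in the gas phase was 1.3 kcal/mol too high, which counts as a hit. The two sides of the equation are linked by a reaction energy in electronic energy between the separate, relaxed molecules of the two sides at ωB97M-V/def2-TZVP//B3LYP-D3(BJ)/def2-SVP in the gas phase that comes to 2.2 kcal/mol. The blind forecast of -2.0 kcal/mol for the reaction energy in electronic energy between the separate, relaxed molecules of the two sides at ωB97M-V/def2-TZVP//B3LYP-D3(BJ)/def2-SVP in the gas phase was 4.2 kcal/mol too low.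

That one saddle point can be quoted in several ways. With the structures kept fixed, on the geometries optimised at B3LYP-D3(BJ)/def2-SVP, the saddle point's and those of the minima on both sides, the barrier in electronic energy above the separated molecules in the gas phase comes to 27.1 kcal/mol at B3LYP-D3(BJ)/def2-SVP, 29.8 kcal/mol at B3LYP-D3(BJ)/def2-TZVP, 24.9 kcal/mol at PBE0-D3(BJ)/def2-TZVP and 27.7 kcal/mol at ωB97M-V/def2-TZVP. Taking the bigger basis alone, going from B3LYP-D3(BJ)/def2-SVP to B3LYP-D3(BJ)/def2-TZVP//B3LYP-D3(BJ)/def2-SVP, in electronic energy in the gas phase, raises the barrier, counted from the separated molecules, by 2.6 kcal/mol. With the other functional, going from B3LYP-D3(BJ)/def2-SVP to PBE0-D3(BJ)/def2-TZVP//B3LYP-D3(BJ)/def2-SVP, in electronic energy in the gas phase, lowers the barrier, counted from the separated molecules, by 2.2 kcal/mol. Then come the solvent models. For the polar medium, going from the gas phase to a conductor-like polarizable continuum model of acetonitrile at B3LYP-D3(BJ)/def2-SVP, in electronic energy, moves the barrier, counted from the separated molecules, by 0.3 kcal/mol, which counts as about the same, and going from the gas phase to the SMD (solvation model based on density) continuum model of acetonitrile at B3LYP-D3(BJ)/def2-SVP, in electronic energy, moves the barrier, counted from the separated molecules, by 0.7 kcal/mol, which counts as about the same. For the aromatic solvent, going from the gas phase to a conductor-like polarizable continuum model of toluene at B3LYP-D3(BJ)/def2-SVP, in electronic energy, moves the barrier, counted from the separated molecules, by 0.1 kcal/mol, which counts as about the same, and going from the gas phase to the SMD (solvation model based on density) continuum model of toluene at B3LYP-D3(BJ)/def2-SVP, in electronic energy, moves the barrier, counted from the separated molecules, by 0.0 kcal/mol, which counts as about the same.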